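The 2-chlorophenyl member: `Clc1ccccc1/[CH:8]=[CH:4]/[CH2:7][B:5](Cl)Cl>>Clc1ccccc1[C@H:8]([B:5](Cl)Cl)[CH:4]=[CH2:7]`. The trimethylsilyl member: `C[Si](C)(C)/[CH:8]=[CH:4]/[CH2:7][B:5](Cl)Cl>>C[Si](C)(C)[C@H:8]([CH:4]=[CH2:7])[B:5](Cl)Cl`. The two reactions shown share their class: either one, taken from left to right as drawn, is a 1,3-borotropic shift of an allylboron compound.

Same in both members: a three-carbon chain C8, C4, C7 and a boron atom B5 carrying two chlorines. On the left-hand side stands an allylboron compound: B5 sits on the methylene end C7, and C4 and C8 are joined by a trans double bond. On the right-hand side B5 sits on C8, now a stereocentre, and C7 is the terminal methylene of a vinyl group. The bond changes are common to both members. B5-C8 forms, a bond the left-hand side lacks, and B5-C7 breaks. C4-C8 drops to a single bond, and C7-C4 rises to a double bond. The one group that changes is the group on C8. The 2-chlorophenyl member has a benzene ring there, with a chlorine on the ring carbon next to the point of attachment. The trimethylsilyl member has a silicon atom there, carrying three methyl groups and bonded directly to C8. On each side this group stands directly on C8, an atom whose bonds change. On the left-hand side C8 is the alkene end opposite C7; on the right-hand side the group and B5 share C8.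

The four numbers rest on the structures optimised at B3LYP-D3(BJ)/def2-SVP, on which the harmonic frequencies are computed at the same level; for both members the reaction energy is taken between the reactant and the product, each at its lowest located minimum, right-hand side less left-hand side; which member has the lower, that is the more negative, reaction energy is said only for differences above 1.0 kcal/mol; neither the level nor the medium changes: each number is a reaction energy at B3LYP-D3(BJ)/def2-SVP in the gas phase; each free energy is that of ideal gases at 1 atm and 298.15 K. The 2-chlorophenyl member has a reaction energy of 3.2 kcal/mol in electronic energy, the trimethylsilyl member one of -5.6 kcal/mol; the difference comes to 8.8 kcal/mol, and the lower value belongs to the trimethylsilyl member. In free energy the 2-chlorophenyl member shows a reaction energy of 4.3 kcal/mol, the trimethylsilyl member one of -3.7 kcal/mol: a difference of 8.0 kcal/mol, and the trimethylsilyl member lies lower. Run the trimethylsilyl member's reaction forwards and the 2-chlorophenyl member's backwards, on paper: the energy of that exchange is the trimethylsilyl member's reaction energy less the 2-chlorophenyl member's. From electronic energy to free energy, +1.1 kcal/mol is the shift of the 2-chlorophenyl member's reaction energy and +1.9 kcal/mol that of the trimethylsilyl member's; with its sign, the difference is -8.8 kcal/mol before and -8.0 kcal/mol after the change, 0.8 kcal/mol apart. For this class the count runs over 88 pairs, which draw on 89 reactions: a reaction energy shifts by 0.7 kcal/mol in the median, a difference by 1.5 kcal/mol (sizes only); eight in ten differences change by 2.0 kcal/mol at most; a lower member can be named in electronic energy in 69 pairs: in free energy the same member is lower in 63, the other in none, and the call is too close in 6; this pair was itself counted. If a further pair from the class is to be judged, the difference in electronic energy is kept as the estimate in free energy, with 2.0 kcal/mol either way covering eight cases out of ten; of the 69 ranked pairs the ranking survives in 63; in this class one reaction energy alone shifts no more than a difference changes: 0.7 kcal/mol against 1.5 kcal/mol in the median; what is measured is the change of the kind of energy, not the error of the harmonic treatment. This pair's own difference changes by 0.8 kcal/mol between the two settings, within the rule's 2.0 kcal/mol; the ranking is the same both times: the trimethylsilyl member lies lower in electronic energy and in free energy.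

How often such an estimate holds was counted on some computed cases of the class; for further cases it may hold less often.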